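The bonds to make and to break come straight off the atom labels in `C[C:6]#[N+:1][N-:9][C:5](c1ccccc1Cl)=[CH2:7]>>C[C:6]1=[N:1][N:9]=[C:5](c2ccccc2Cl)[CH2:7]1`. As drawn, from left to right, this step is a 1,5-electrocyclisation of an N-vinyl nitrile imine. One bond forms, C6-C7, and it closes the ring. No bond breaks outright; what is gone on the product side is multiple-bond character. C6-N1 is a triple bond on the left of the arrow and a double bond on the right. C5-C7 drops to a single bond. N9-C5 rises to a double bond. The molecule on the left is an open chain, neutral overall, with a formal plus charge on N1 and a formal minus charge on N9, the two nitrogens bonded to each other. One end of the reacting chain is C6, which carries a methyl group. The other end is C7, a methylene end with two hydrogens. C5, next to C7, carries a phenyl ring with a chlorine on the carbon beside the point of attachment. The molecule on the right is a five-membered ring of two nitrogens and three carbons, with no formal charges. In it C7 is a ring methylene, bonded to both C5 and C6, the one ring atom with hydrogens on it. Only the level of the energy changes: the geometries are those of B3LYP-D3(BJ)/def2-SVP; by reaction energy is meant the difference between the reactant and the product, each at its lowest located minimum; the energies are electronic, in the gas phase. From M06-2X/def2-TZVP to ωB97M-V/def2-TZVP this step's reaction energy goes from -47.7 kcal/mol to -52.9 kcal/mol: the reaction energy shifts by -5.2 kcal/mol. Within the class, over 133 counted steps, the shift has a median of -5.8 kcal/mol, eight of ten from -6.5 kcal/mol to -5.1 kcal/mol; this step, one of those counted, lies inside that span. For a further step of this class, the estimate of the reaction energy at ωB97M-V/def2-TZVP is the value at M06-2X/def2-TZVP less 5.8 kcal/mol, usually to within 0.7 kcal/mol (how far the span above reaches from its median); such a margin covers the move from one level to the other and says nothing of the error left at the second. On this step: -47.7 kcal/mol less 5.8 kcal/mol gives -53.5 kcal/mol, where ωB97M-V/def2-TZVP gives -52.9 kcal/mol, 0.6 kcal/mol away, inside the margin.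

How often such an estimate holds was counted on some computed cases of the class; for further cases it may hold less often.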